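The reactant `C[CH2:2][CH:6](O)/[C:3](N)=[N:4]/N` carries three groups on the carbinol carbon C6: a hydroxyl group, the ethyl group whose methylene carbon is C2, and the carbon C3. C3 bears an amino group and is double-bonded to N4, and N4 bears an amino group of its own. In the product `C[CH2:2][N:4](N)/[C:3](N)=[CH:6]\O` the ethyl group sits on N4. Between the two drawn structures C6-C2 breaks and C2-N4 forms. C6-C3 rises to a double bond, and C3-N4 drops to a single bond. The reacting atoms C2, C6, C3 and N4 form a ring of four atoms at the transition state.

From the structures alone, the forecaster reasoned that a saturated migrating carbon has neither a lone pair nor a low empty orbital to support a bridging position. It reasoned that the small ring would allow only poor overlap of C2 with both of its partners at once, so the shift should be costly. The forecaster thought that the hydroxyl group and the two amino groups would ease the redistribution of charge somewhat, and it expected the cost to remain. For the geometry, the forecaster pictured C2 between C6 and N4 and somewhat closer to nitrogen, since a forming bond from carbon to nitrogen should be the shorter one at equal progress. By bond order, the forecaster judged that the breaking bond would have given up more than the forming bond had acquired.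

The energies are electronic energies at B3LYP-D3/TZVP in the gas phase, each side as the set optimised it: the energies and the saddle point come from the RGD1 data set, which assigned the saddle point to this reaction with a trained classifier and reports no path followed from it at a DFT level. Ours are the bond orders (Wiberg, IAO basis) and the IAO charges, at B3LYP-D3(BJ)/def2-SVP on the set's geometries.

The optimised saddle point has 2.09 Å for C2-N4 and 2.43 Å for C6-C2 at the transition state. For the forming bond, the forecast of 2.05 Å for C2-N4 is 0.04 Å shorter than the calculated value and counts as a hit. The forecast of 2.15 Å for C6-C2 is 0.28 Å shorter than the calculated value. The bond orders tell how much of each bond is present in this picture: the calculation finds a bond order of 0.42 for C2-N4 and a bond order of 0.40 for C6-C2. The two bonds of the framework that carries the double bond show a bond order of 1.18 for C6-C3 and a bond order of 1.47 for C3-N4. Now the two changing bonds side by side: the forecast that C6-C2 would be further along than C2-N4 at the transition state holds: at the transition state, C2-N4 is less advanced than C6-C2; by the shares of their change, 60% for C6-C2 and 42% for C2-N4. As to where the saddle point stands between the two sides, on average the two forming and breaking bonds stand at 51% of their change in bond order, and the saddle point is central.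

How high is the barrier? The computed energies give a barrier above the reactant that comes to 97.3 kcal/mol. Regarding this height, the blind forecast of 62.0 kcal/mol for the barrier lies 35.3 kcal/mol under the calculated value. The comparison of the two sides yields a reaction energy of 28.0 kcal/mol. For the back reaction there remains a reverse barrier above the product that comes to 69.2 kcal/mol.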